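What has to be known before a barrier can be quoted? Start with the drawing: `COC(=O)[CH2:1][C:8]1([O:7][C:6](SC)=[S:3])CCC1>>COC(=O)[CH:1]=[C:8]1CCC1.CS[C:6](=[O:7])[SH:3]`. C1 carries the ester group and H1, and it is bonded to C8, a carbon of a four-membered ring. C8 also holds O7, and O7 leads on to C6, which bears S3 by a double bond and also a methylthio group. The step drawn here, read from left to right, is a Chugaev elimination. Comparing the two sides, H1-S3 forms, H1-C1 breaks and C8-O7 breaks; C1-C8 rises to a double bond, O7-C6 rises to a double bond and C6-S3 drops to a single bond.

At the saddle point the reacting atoms form a ring of six atoms. That saddle point and the minima on both sides were optimised at B3LYP-D3(BJ)/def2-SVP, and every further level is a single point on those geometries. How high is the barrier at the level of the geometry? What does each further level give for this one saddle point? And how far apart do those numbers stand?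

Here the level is B3LYP-D3(BJ)/def2-SVP in the gas phase, energies are told in electronic energy and a barrier is measured from the reactant at its lowest located minimum, save where something else is named. For the geometry's own level, the calculation arrives at a 33.2 kcal/mol barrier at B3LYP-D3(BJ)/def2-SVP in the gas phase, in electronic energy, above the reactant at its lowest located minimum. Is that number tied to its level? The first single point brings a 32.2 kcal/mol barrier at B3LYP/6-31G(d)//B3LYP-D3(BJ)/def2-SVP in the gas phase, in electronic energy, above the reactant at its lowest located minimum. Next stands a 43.0 kcal/mol barrier at M06-2X/6-31G(d)//B3LYP-D3(BJ)/def2-SVP in the gas phase, in electronic energy, above the reactant at its lowest located minimum. The series goes on with a 40.1 kcal/mol barrier at M06-2X/6-311+G(d,p)//B3LYP-D3(BJ)/def2-SVP in the gas phase, in electronic energy, above the reactant at its lowest located minimum. A further basis set yields a 41.2 kcal/mol barrier at M06-2X/def2-TZVP//B3LYP-D3(BJ)/def2-SVP in the gas phase, in electronic energy, above the reactant at its lowest located minimum. The last level on these geometries supplies a 34.0 kcal/mol barrier at PBE0-D3(BJ)/def2-TZVP//B3LYP-D3(BJ)/def2-SVP in the gas phase, in electronic energy, above the reactant at its lowest located minimum.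

What of the two ends of the step? The gap between the reactant and the separate products deserves the same questioning. The geometry's own level assigns it a reaction energy of 15.3 kcal/mol at B3LYP-D3(BJ)/def2-SVP in the gas phase, in electronic energy, between the separate, relaxed molecules of the two sides. The single points, in the same sequence, open with a reaction energy of 7.3 kcal/mol at B3LYP/6-31G(d)//B3LYP-D3(BJ)/def2-SVP in the gas phase, in electronic energy, between the separate, relaxed molecules of the two sides. Next comes a reaction energy of 21.8 kcal/mol at M06-2X/6-31G(d)//B3LYP-D3(BJ)/def2-SVP in the gas phase, in electronic energy, between the separate, relaxed molecules of the two sides. The series continues with a reaction energy of 16.7 kcal/mol at M06-2X/6-311+G(d,p)//B3LYP-D3(BJ)/def2-SVP in the gas phase, in electronic energy, between the separate, relaxed molecules of the two sides. The next entry is a reaction energy of 15.0 kcal/mol at M06-2X/def2-TZVP//B3LYP-D3(BJ)/def2-SVP in the gas phase, in electronic energy, between the separate, relaxed molecules of the two sides. It closes with a reaction energy of 13.6 kcal/mol at PBE0-D3(BJ)/def2-TZVP//B3LYP-D3(BJ)/def2-SVP in the gas phase, in electronic energy, between the separate, relaxed molecules of the two sides.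

One question remains: how far does each barrier stand from the number of the geometry's own level? With B3LYP-D3(BJ)/def2-SVP as the reference, B3LYP/6-31G(d)//B3LYP-D3(BJ)/def2-SVP moves the barrier, counted from the reactant at its lowest located minimum, by no more than 1.0 kcal/mol, in electronic energy in the gas phase: the two values count as about the same. Turning to the next level, with B3LYP-D3(BJ)/def2-SVP as the reference, M06-2X/6-31G(d)//B3LYP-D3(BJ)/def2-SVP gives a barrier, counted from the reactant at its lowest located minimum, that is 9.8 kcal/mol higher, in electronic energy in the gas phase. Then, with B3LYP-D3(BJ)/def2-SVP as the reference, M06-2X/6-311+G(d,p)//B3LYP-D3(BJ)/def2-SVP gives a barrier, counted from the reactant at its lowest located minimum, that is 6.9 kcal/mol higher, in electronic energy in the gas phase. For the next basis set, with B3LYP-D3(BJ)/def2-SVP as the reference, M06-2X/def2-TZVP//B3LYP-D3(BJ)/def2-SVP gives a barrier, counted from the reactant at its lowest located minimum, that is 8.0 kcal/mol higher, in electronic energy in the gas phase. Finally, with B3LYP-D3(BJ)/def2-SVP as the reference, PBE0-D3(BJ)/def2-TZVP//B3LYP-D3(BJ)/def2-SVP moves the barrier, counted from the reactant at its lowest located minimum, by no more than 0.8 kcal/mol, in electronic energy in the gas phase: the two values count as about the same.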